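`N[C:8](N)=[NH:7].C[NH:1][CH3:6]`

Two bonds have to be made, H1-C8 and H6-N7, and two have to be broken, N1-H1 and C6-H6. The partners are `C[NH:1][CH3:6]`, which carries both hydrogens, and `N[C:8](N)=[NH:7]`, which takes them up. In the amine, H1 sits on N1 and H6 on the neighbouring methyl carbon C6. In the other molecule, C8 is joined to N7 by a double bond and bears two further amino groups. As H1 and H6 leave, C6-N1 rises to a double bond and gives `C[N:1]=[CH2:6]`. On the other side C8-N7 drops to a single bond, and the result is `N[CH:8](N)[NH2:7]`, in which C8 holds three nitrogen atoms and one hydrogen. The whole change is written `N[C:8](N)=[NH:7].C[NH:1][CH3:6]>>C[N:1]=[CH2:6].N[CH:8](N)[NH2:7]`. At the saddle point the reacting atoms N1, H1, C8, N7, H6 and C6 form a ring of six atoms.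

The saddle point and the minima on both sides were optimised at B3LYP-D3(BJ)/def2-SVP in the gas phase; each other level enters as a single point on those structures. Two questions are open. How high is the barrier for handing over two hydrogens across this ring? And by how much does the answer differ when the energy of the same structures is evaluated at another level?

A convention comes before any energy: unless something else is named, an energy here is an electronic energy at B3LYP-D3(BJ)/def2-SVP in the gas phase, and a barrier is counted from the separated molecules. The geometry's own level gives a barrier of 54.9 kcal/mol in electronic energy above the separated molecules at B3LYP-D3(BJ)/def2-SVP in the gas phase. The second evaluation yields a barrier of 60.9 kcal/mol in electronic energy above the separated molecules at B3LYP/def2-SVP//B3LYP-D3(BJ)/def2-SVP in the gas phase. Next in the series stands a barrier of 66.3 kcal/mol in electronic energy above the separated molecules at M06-2X/def2-TZVP//B3LYP-D3(BJ)/def2-SVP in the gas phase. The fourth evaluation returns a barrier of 67.9 kcal/mol in electronic energy above the separated molecules at ωB97M-V/def2-TZVP//B3LYP-D3(BJ)/def2-SVP in the gas phase.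

What separates the two sides of the equation in energy? For the geometry's own level the computed answer is an 18.8 kcal/mol reaction energy in electronic energy between the separate, relaxed molecules of the two sides at B3LYP-D3(BJ)/def2-SVP in the gas phase. The second level has a 19.0 kcal/mol reaction energy in electronic energy between the separate, relaxed molecules of the two sides at B3LYP/def2-SVP//B3LYP-D3(BJ)/def2-SVP in the gas phase. The third supplies a 17.0 kcal/mol reaction energy in electronic energy between the separate, relaxed molecules of the two sides at M06-2X/def2-TZVP//B3LYP-D3(BJ)/def2-SVP in the gas phase, and the fourth a 16.7 kcal/mol reaction energy in electronic energy between the separate, relaxed molecules of the two sides at ωB97M-V/def2-TZVP//B3LYP-D3(BJ)/def2-SVP in the gas phase.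

The differences in the barrier are now taken in the same sequence of levels. Set against B3LYP-D3(BJ)/def2-SVP, B3LYP/def2-SVP//B3LYP-D3(BJ)/def2-SVP raises the barrier, counted from the separated molecules, by 6.0 kcal/mol, both in electronic energy in the gas phase. Set against B3LYP-D3(BJ)/def2-SVP, M06-2X/def2-TZVP//B3LYP-D3(BJ)/def2-SVP raises the barrier, counted from the separated molecules, by 11.4 kcal/mol, both in electronic energy in the gas phase. Set against B3LYP-D3(BJ)/def2-SVP, ωB97M-V/def2-TZVP//B3LYP-D3(BJ)/def2-SVP raises the barrier, counted from the separated molecules, by 13.0 kcal/mol, both in electronic energy in the gas phase.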